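What can be read off the drawing before any number is asked for? The reactant `C[C:7](C)=[C:6](O)[CH:3]=[C:9](N)N` is a chain of four carbons. C7 carries two methyl groups, C6 carries a hydroxyl group, C3 carries only hydrogen, and C9 carries two amino groups. C7 and C9 are the two ends of the chain; C6 and C3 sit inside it.

Which bonds does each channel need? In channel 1, written `C[C:7](C)=[C:6](O)[CH:3]=[C:9](N)N>>C[C:7]1(C)[CH:3]2[C:6]1(O)[C:9]2(N)N`, two new bonds appear: C6-C9 forms and C7-C3 forms, and the product holds two fused three-membered rings. In channel 2, written `C[C:7](C)=[C:6](O)[CH:3]=[C:9](N)N>>C[C:7]1(C)[C:6](O)=[CH:3][C:9]1(N)N`, a single new bond appears: C9-C7 forms, C6-C3 rises to a double bond, C6-C7 and C3-C9 drop to single bonds, and the product is a four-membered ring with one double bond. In both channels the reacting atoms make a ring of four atoms at the saddle point.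

What would one say from the structures alone? The forecaster reasoned that joining the two chain ends is an ordinary pericyclic closure with allowed orbital overlap, and that the amino groups would steady any charge building up at C9. The forecaster argued that the double closure would suffer from poor orbital overlap, and that the two small fused rings would add their cost at the saddle point. The forecaster expected that channel 2 would have the lower barrier, and it guessed a definite gap between the two.

What does each saddle point look like? For channel 1 the calculation gives C6-C9 at 1.64 Å and C7-C3 at 2.21 Å at the transition state of channel 1. For channel 2 it gives C9-C7 at 2.26 Å at the transition state of channel 2. A word on how far bonds have come needs a definition, and here bond orders are Wiberg bond orders in the IAO basis and charges are IAO charges, at B3LYP-D3(BJ)/def2-SVP on the data set's geometries. On the two new bonds of the double closure: at the transition state of channel 1, C6-C9 is further along than C7-C3. On where each saddle point stands between its two sides: the transition state of channel 1 is late, and the transition state of channel 2 is central.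

How high are the barriers, and counted how? Here barriers are counted from the reactant as the data set optimised it on its own; unless something else is named they are given in electronic energy, in the gas phase, at B3LYP-D3/TZVP. The energies are the RGD1 data set's own, at B3LYP-D3/TZVP; the set assigned each saddle point to its reaction with a trained classifier and reports no path followed from any of them at a DFT level; bond orders and charges are ours, at B3LYP-D3(BJ)/def2-SVP on the data set's geometries. On which barrier lies below the other: the blind forecast that channel 2 would have the lower barrier holds: the barrier in electronic energy at B3LYP-D3/TZVP in the gas phase (above the reactant as the data set optimised it on its own) on channel 1, 83.9 kcal/mol, is higher than that on channel 2, 44.7 kcal/mol. The calculation finds that the barrier in electronic energy at B3LYP-D3/TZVP in the gas phase (above the reactant as the data set optimised it on its own) of channel 2 lies 39.2 kcal/mol below that of channel 1. On the size of that gap: the blind forecast of 20.0 kcal/mol for the gap by which channel 2 would lie below the other, both barriers taken in electronic energy at B3LYP-D3/TZVP in the gas phase (above the reactant as the data set optimised it on its own), came out 19.2 kcal/mol too small. The verdict of the calculation is that channel 2 is favoured over channel 1, of the channels that the data set holds from this reactant.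

What do the product sides cost? The calculation finds that the reaction energy in electronic energy at B3LYP-D3/TZVP in the gas phase (between the molecules of the two sides, each as the data set optimised it on its own) on channel 1, 49.2 kcal/mol, is higher than that on channel 2, 23.4 kcal/mol.

One atom carries the amino groups in both channels. What charge does it bear at each saddle point? The calculation finds that the charge on C9 at the transition state of channel 1, 0.22 e, is more negative than that at the transition state of channel 2, 0.27 e. Does the charge on C9 go along with the barrier here? In this pair the lower barrier in electronic energy at B3LYP-D3/TZVP in the gas phase goes with the more positive charge on C9 at the transition state.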